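The forecaster could see the structures, the bonds that change, the level and the medium. It could see no number of the calculation. What stood before it was this step: `C[Se@@:8](=[O:3])[CH2:7][CH:1](C1CC1)C1CC1>>C[Se:8][OH:3].C1CC1[C:1](C1CC1)=[CH2:7]`.

The step drawn here, read from left to right, is a selenoxide syn elimination.

What does the drawing settle? Se8 carries a methyl group, O3 and the methylene C7. C7 is joined to C1, and C1 carries H1 and two cyclopropyl groups. H1-O3 forms, H1-C1 breaks and C7-Se8 breaks, while C1-C7 rises to a double bond and O3-Se8 drops to a single bond. Two products leave the step: `C[Se]O` and `C=C(C1CC1)C1CC1`.

How high should the climb be? The forecaster reasoned that the tertiary position of H1 should help. It argued that conjugation with the cyclopropyl groups should help the new double bond at C1. The forecaster judged that the methylene C7 would leave the way open for O3 to reach H1. It thought the carbon-selenium bond long and weak and the oxygen on selenium quite basic. From these points one would expect an easy step, and the forecaster guessed a barrier on that footing.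

What should the transition state look like? The forecaster pictured H1 in flight between C1 and O3. It guessed a length for H1-C1 and another for H1-O3. It expected the carbon-selenium bond to be lengthened yet still partly intact. The forecaster concluded that the transition state would be central.

Now to the calculation, and to the height of the climb. The setting, unless another is named: enthalpy, ωB97M-V/def2-TZVP//B3LYP-D3(BJ)/def2-SVP, the gas phase, with a barrier measured from the reactant at its lowest located minimum. For this step the calculation gives a barrier that comes to 23.9 kcal/mol in enthalpy above the reactant at its lowest located minimum at ωB97M-V/def2-TZVP//B3LYP-D3(BJ)/def2-SVP in the gas phase. The blind forecast of 19.0 kcal/mol for the barrier in enthalpy above the reactant at its lowest located minimum at ωB97M-V/def2-TZVP//B3LYP-D3(BJ)/def2-SVP in the gas phase came out 4.9 kcal/mol too low.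

How do the two ends of the step compare? The step as a whole carries a 0.4 kcal/mol reaction energy in enthalpy between the separate, relaxed molecules of the two sides at ωB97M-V/def2-TZVP//B3LYP-D3(BJ)/def2-SVP in the gas phase.

Where does the hydrogen stand at the saddle point? On the carbon side, the optimised structure has H1-C1 measuring 1.11 Å at the reactant end of the path and H1-C1 measuring 1.32 Å at the transition state. The forecast of 1.36 Å for H1-C1 came out 0.04 Å too long, which counts as a hit.

And on the oxygen side? Here the path ends with H1-O3 measuring 0.98 Å at the product end of the path, and the saddle point has H1-O3 measuring 1.29 Å at the transition state. The forecast of 1.27 Å for H1-O3 came out 0.02 Å too short, which counts as a hit.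

What happens meanwhile at selenium? The computed path has C7-Se8 measuring 2.02 Å at the reactant end of the path and C7-Se8 measuring 2.50 Å at the transition state. The four atoms around the reacting carbons show an angle H1-C1-C7-Se8 of 1° at the transition state.

Where does the charge go? Charges are IAO charges and bond orders are Wiberg bond orders in the IAO basis, at B3LYP-D3(BJ)/def2-SVP. The selenium centre shows Se8 with a charge of 1.07 e at the reactant end of the path and Se8 with a charge of 0.69 e at the transition state. The oxygen it carries shows O3 with a charge of -0.87 e at the reactant end of the path and O3 with a charge of -0.72 e at the transition state. The methylene carbon shows C7 with a charge of -0.39 e at the reactant end of the path and C7 with a charge of -0.26 e at the transition state. The travelling hydrogen shows H1 with a charge of 0.13 e at the reactant end of the path and H1 with a charge of 0.22 e at the transition state.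

How far have the bonds come on the way across? The saddle point has an H1-O3 bond order of 0.40, an H1-C1 bond order of 0.48 and a C7-Se8 bond order of 0.45. The carbon-carbon bond of the coming alkene shows a C1-C7 bond order of 1.32. The bond order of H1-C1 at the transition state, 0.48, and that of C7-Se8, 0.45, are about the same. Set against the ends of the path, H1-O3 has covered 47% of the way to its product bond order at the transition state, and H1-C1 has covered 48% of the way to its product bond order. For the bond to selenium, C7-Se8 has covered 46% of the way to its product bond order. H1-C1 and H1-O3 are about equally far along at the transition state. Along the path the bonds change in one stage. Over all three bonds, on average the three forming and breaking bonds stand at 47% of their change in bond order at the transition state. The blind forecast that the transition state would be central holds: this is a central transition state.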